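`C[C:1](=[O:6])[C:3](C(F)F)=[C:10]=[O:5].[CH:7]#[CH:9]>>C[c:1]1[o:6][cH:7][cH:9][c:10](=[O:5])[c:3]1C(F)F`

`CCC[C:3](=[C:10]=[O:5])[C:1](C)=[O:6].[CH:7]#[CH:9]>>CCC[c:3]1[c:10](=[O:5])[cH:9][cH:7][o:6][c:1]1C`

As drawn, from left to right, either reaction is a [4+2] cycloaddition of an alpha-oxoketene with an alkyne to a 4H-pyran-4-one.

Both the difluoromethyl member and the propyl member use the same alkyne, acetylene, whose carbons are C7 and C9, and the same reacting frame in the alpha-oxoketene. In that frame, C3 stands between C1 and C10: C1 is the ketone carbon, double-bonded to O6 and bearing a methyl group, and C10 is the ketene carbon, double-bonded to C3 and to O5. Two bonds form: O6-C7 and C10-C9. As drawn, none breaks. O6-C1 drops to a single bond, C3-C10 drops to a single bond, and C1-C3 rises to a double bond; C7-C9, a triple bond in the alkyne, is a double bond in the product. The one group that is changed sits on C3: difluoromethyl in the difluoromethyl member, propyl in the propyl member. C3 forms no new bond itself; it is the direct neighbour of C10, an end of a forming bond. Each product is a six-membered ring with one ring oxygen. Its ring runs O6, C7, C9, C10, C3, C1, with O5 as the carbonyl oxygen on C10, the methyl group on C1 and the changed group on C3.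

The zero of both barriers is the separated molecules; each structure is optimised at B3LYP-D3(BJ)/def2-SVP, and the harmonic frequencies are computed on it at the same level; at 1.0 kcal/mol or less a gap counts as too close to call; the numbers compared are barriers at B3LYP-D3(BJ)/def2-SVP in the gas phase; to get the zero-point-corrected energy, the harmonic vibrations' zero-point energy is added to the electronic energy.

For the difluoromethyl member the barrier in electronic energy is 14.7 kcal/mol, for the propyl member it is 18.2 kcal/mol, a gap of 3.5 kcal/mol with the difluoromethyl member as the lower.

In the zero-point-corrected energy the calculation gives 16.0 kcal/mol for the difluoromethyl member and 19.5 kcal/mol for the propyl member; the difluoromethyl member's is the lower by 3.5 kcal/mol.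

Between electronic energy and the zero-point-corrected energy the two barriers move by +1.3 kcal/mol (the difluoromethyl member) and +1.3 kcal/mol (the propyl member): taken as the propyl member's barrier less the difluoromethyl member's, the gap is +3.5 kcal/mol before the change and after, no move to the tenth.

For the 299 pairs counted in this class, which 216 reactions make up, 1.0 kcal/mol is the median size of a barrier's move and 0.1 kcal/mol that of a gap's; eight of ten gaps move by 0.2 kcal/mol or less; where the gap is called in electronic energy, in 196 pairs, the order holds in the zero-point-corrected energy in 194, turns in none and is too close to call in 2; this pair is among those counted.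

Where a further pair of the class comes in, the gap in the zero-point-corrected energy is usually found within 0.2 kcal/mol of the gap in electronic energy; against a gap's 0.1 kcal/mol, a barrier's own median move is 1.0 kcal/mol: twice as much or more; these numbers leave aside how near the harmonic treatment comes to the truth.

This pair's gap moves by 0.0 kcal/mol, within the 0.2 kcal/mol that eight of ten keep; and the order stands: the lower barrier is the difluoromethyl member's in electronic energy and in the zero-point-corrected energy.

How often such an estimate holds was counted on some computed cases of the class; for further cases it may hold less often.

With the geometries unchanged, a better level, ωB97M-V/def2-TZVP, gives electronic barriers of 21.8 kcal/mol for the difluoromethyl member and 25.0 kcal/mol for the propyl member.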